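`C[C:1]1(C)[CH:7]=[CH:6][CH:9]=[CH:4][S:5]1>>C[C:1](C)=[CH:7]/[CH:6]=[CH:9]\[CH:4]=[S:5]`

`C[C:1]1(C)[S:5][CH:4]=[CH:9][CH:6]=[C:7]1C1CCC1>>C[C:1](C)=[C:7](C1CCC1)/[CH:6]=[CH:9]\[CH:4]=[S:5]`

Taken from left to right as drawn, the one reaction is a six-electron ring opening of a 2H-thiopyran, in which the bond from sulfur to the saturated ring carbon breaks, to an open-chain thiocarbonyl compound with a cis middle double bond and so is the other.

The single change between the two drawings sits on C7: the hydrogen member has a hydrogen there, the cyclobutyl member a cyclobutyl group, joined through one of its ring carbons. On the left-hand side of each member stands a ring running S5, C1, C7, C6, C9, C4 and back to S5, with two methyl groups on C1 and double bonds at C7-C6 and C9-C4. On the right-hand side of each stands an open chain in the order C1, C7, C6, C9, C4, S5, with the two methyl groups at one end and a sulfur bonded only to C4 at the other. In both members S5-C1 breaks, and that opens the ring. Each of S5-C4, C1-C7 and C6-C9 rises to a double bond. C7-C6 and C9-C4 each drop to a single bond. On both sides the changed group stands directly on C7, an atom whose bonds change, and C7 is bonded to C1, one end of the broken bond.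

Two reaction energies within 1.0 kcal/mol of each other are too close to call; otherwise the more negative one is named as the lower; one definition serves both members: right-hand side less left-hand side, taken between the reactant and the product, each at its lowest located minimum; the structures of reactants and products were optimised once, in the gas phase, and both media use them; the level B3LYP-D3(BJ)/def2-SVP and electronic energy are common to the four reaction energies.

In the gas phase the hydrogen member shows a reaction energy of 10.9 kcal/mol, the cyclobutyl member one of 17.8 kcal/mol; the two differ by 6.9 kcal/mol, with the hydrogen member the lower.

For the reaction energy in a conductor-like polarizable continuum model of acetonitrile the calculation returns 8.2 kcal/mol for the hydrogen member and 16.5 kcal/mol for the cyclobutyl member: a difference of 8.3 kcal/mol, and the hydrogen member lies lower.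

Subtracting the hydrogen member's reaction energy from the cyclobutyl member's gives the energy of a formal exchange: the cyclobutyl member's reaction forwards, the hydrogen member's backwards.

From the gas phase to the conductor-like model of acetonitrile, -2.7 kcal/mol is the shift of the hydrogen member's reaction energy and -1.3 kcal/mol that of the cyclobutyl member's; the difference was +6.9 kcal/mol and becomes +8.3 kcal/mol: a change of 1.4 kcal/mol.

For 222 pairs from 205 reactions of the class, the median shift of a reaction energy is 1.5 kcal/mol in size, the median change of a difference 0.6 kcal/mol; eight in ten differences change by 1.3 kcal/mol or less; for the 181 pairs that can be ranked in the gas phase, the ranking in the conductor-like model of acetonitrile is the same in 173, reversed in none and too close to call in 8; this pair is part of that count.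

For one more pair from the class, estimate the difference in the conductor-like model of acetonitrile by the one in the gas phase; eight times out of ten the two lie within 1.3 kcal/mol; the ranking is kept in 173 of 181 ranked pairs; single reaction energies are shifted at least twice as much, 1.5 kcal/mol against 0.6 kcal/mol in the median; the accuracy of the continuum model is not what these counts test.

This pair's own difference changes by 1.4 kcal/mol between the two settings, outside the rule's 1.3 kcal/mol; the ranking is the same both times: the hydrogen member lies lower in the gas phase and in the conductor-like model of acetonitrile.

How often such an estimate holds was counted on some computed cases of the class; for further cases it may hold less often.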